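The path starts at the reactant end, before any bond has started to change, with one open-chain molecule and nothing beside it. The reaction as drawn is `COC/[CH:8]=[CH:4]\[CH2:7][SiH3:1]>>COC[C@H:8]([CH:4]=[CH2:7])[SiH3:1]`. The step drawn here, read from left to right, is a 1,3-silyl shift of an allylsilane. In the reactant, Si1 carries three hydrogens and is bonded to C7, a methylene carbon. C7 is joined to C4 by a single bond, and C4 is joined to C8 by a double bond. These three carbons make up the unit across which silicon travels. C4, the middle carbon, bears one hydrogen and no other group. C8 bears one hydrogen and a methoxymethyl group, so an ether oxygen stands one carbon away from C8, and a methyl group closes the chain beyond that oxygen. C7 bears two hydrogens beside silicon and no carbon group other than C4. The two ends of the three-carbon unit therefore differ as drawn: silicon leaves an end with no substituent of carbon and arrives at the end that holds the methoxymethyl group. The double bond of the reactant is drawn cis, with the methoxymethyl group and the silyl-bearing methylene on one side.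

Four bonds are involved. The Si1-C8 bond forms. The Si1-C7 bond breaks. C7-C4 rises to a double bond, and C4-C8 drops to a single bond. Silicon keeps its three hydrogens, and no atom enters or leaves, so reactant and product are isomers. In the product, C8 holds four different groups: the silyl group, one hydrogen, the methoxymethyl group, and a vinyl group built from C4 and C7. C8 is thus a stereocentre, drawn with one definite configuration, and the reactant has no such centre. C7 is now a terminal methylene carbon with two hydrogens and no silicon. The methoxymethyl group stays on C8 from one end of the step to the other. The calculation followed the path from the saddle point down to both of these structures.

At B3LYP-D3(BJ)/def2-SVP in the gas phase: electronic energies, counted from the minimum at the reactant end of the path; a bond's progress is the share made of its change in Wiberg bond order between the path's two ends. This step's barrier is 51.0 kcal/mol and its reaction energy +3.9 kcal/mol. The saddle point in numbers: Si1-C8 2.33 Å (bond order 0.26) and Si1-C7 2.33 Å (bond order 0.27). At the saddle point the two forming and breaking bonds have come 50% of their way on the mean; its class, 45 steps computed alike, has a median of 52%, with eight of ten from 50% to 54%: this step lies at the lower edge of that span, within a point of its end. Cut in two at their median reaction energy, +4.2 kcal/mol, these steps part so: the less uphill half has its saddle points at a median of 51%, the other half at 53%: in this class the bonds have come less far at the saddle points of the less uphill steps; this step is of the less uphill half. Three classes, computed alike and ordered by their median reaction energies, each with that median and, behind it, the median of how far the bonds have come at its saddle points: 47 steps of the kind a 1,3-dipolar cycloaddition of a nitrile ylide to an alkyne: -91.4 kcal/mol, 16%; 75 steps of the kind a transfer of two hydrogens from formic acid to an imine, drawn as one step: -19.4 kcal/mol, 50%; this step's own class, 45 steps: +4.2 kcal/mol, 52%. Over the steps of this step's class the bond in Si1-C8's place is the further along at the saddle point in 0 of every 100, the one in Si1-C7's place in 100; in 0 the two are level or no call can be made; in this step Si1-C7 is the further along. In this step's class the bonds have come within 2 points of the class's median in eight of ten or more of the steps: so much to allow for on a next step of the class; less far the less uphill that next step is.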